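Look at the reaction as drawn, and read the groups on its reacting atoms: `Fc1cccc([C@@H:4]([CH2:1][CH:6]=[CH2:9])[CH:7]=[CH2:8])c1>>Fc1cccc(/[CH:4]=[CH:7]\[CH2:8][CH2:9][CH:6]=[CH2:1])c1`. Start at C4 in the reactant. What sits on it? One hydrogen, the benzene ring with its fluorine, a vinyl group made of C7 and C8, and an allyl group that joins through C1 and runs on to C6 and C9. C4 therefore carries four different groups, and the reactant is drawn as one enantiomer. Where is the fluorine? It stands meta to the ring carbon bonded to C4, and it is bonded to none of the reacting atoms. Now walk along the carbon chain: C8, C7, C4, C1, C6, C9. You have six carbons in a row, with a double bond at each end, C7-C8 and C9-C6, and the single bond C1-C4 in the middle. What has to happen to reach the product? The two ends of the chain, C8 and C9, must join, so C9-C8 forms, and C1-C4 breaks. One bond forms and one breaks. C4-C7 rises to a double bond, and so does C6-C1. C7-C8 drops to a single bond, and so does C9-C6. What do you have at the end? C4 now carries the benzene ring and its one hydrogen and is double-bonded to C7. C8 and C9 are two methylene groups in a row, and C6 and C1 make up a new vinyl group at the far end of the chain. The C4-C7 double bond is drawn cis, and C4 is a stereocentre no longer. Reactant and product are isomers, and neither bears a formal charge. At the saddle point the six reacting atoms form a ring, and its shape is a boat. How high is that pass?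

Energies are electronic, at B3LYP-D3(BJ)/def2-SVP; the barrier is counted from the minimum at the reactant end of the path; each number in a solvent rests on single points at the gas-phase geometries and is set against the gas phase; 0.5 kcal/mol or less counts as about the same. The calculation finds a barrier of 37.4 kcal/mol in the gas phase for this step. In the conductor-like model acetonitrile raises the barrier by 0.1 kcal/mol and toluene raises it by 0.1 kcal/mol: both count as about the same as in the gas phase. In SMD acetonitrile lowers the barrier by 0.1 kcal/mol and toluene lowers it by 0.1 kcal/mol: both count as about the same as in the gas phase. For each solvent the two continuum models, the conductor-like one and SMD, give barriers within 0.5 kcal/mol of each other. Charges are IAO charges. As drawn, the labelled atoms are the six chain carbons C1, C4, C6, C7, C8 and C9: C9-C8 forms, C1-C4 breaks, C6-C1 and C4-C7 rise to double bonds, and C9-C6 and C7-C8 drop to single bonds. Signs aside, the labelled atoms bear about as much charge at the transition state as at the reactant end of the path. In every 100 steps computed alike whose labelled atoms bear about as much charge, signs aside, at the transition state, acetonitrile in the conductor-like model lowers the barrier in 55, raises it in 12 and leaves it about the same in 33: this step belongs to the 33 with about the same barrier; in SMD acetonitrile leaves this step's barrier about the same. On the same geometries the more reliable ωB97M-V/def2-TZVP gives this step a gas-phase barrier of 46.8 kcal/mol.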